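The reactant `C[C:3]1=[C:2](N)[O:9][O:1][CH2:5]1` is a ring of five atoms: the methylene carbon C5, the peroxide oxygens O1 and O9, and the two alkene carbons C2 and C3. C2 carries an amino group and is bonded to O9. C3 carries a methyl group and is bonded to C5. The oxygen-oxygen link of the peroxide joins O9 to O1, and O1 in turn holds C5, which closes the ring.

In the product `C[C:3](/[C:2](N)=[O+:9]\[O-:1])=[CH2:5]` the ring is open. The oxygen-oxygen link is still there, but O1 is now a terminal atom with a formal negative charge, and O9 bears a formal positive charge. Reading the two drawings against each other gives the bookkeeping. C5-O1 breaks. C5-C3 rises to a double bond, so that C5 ends as a terminal methylene of an alkene. C2-C3 drops to a single bond. C2-O9 rises to a double bond. Four bonds change, and the oxygen-oxygen link stays as drawn. The five ring atoms make up the ring of the transition state. The amino group and the methyl group keep their places on C2 and C3 throughout.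

The drawings leave several things open. How long is the breaking bond at successive places along the path, and what does each place cost in energy? Where on the path does the transition state lie? How high is the barrier? Does the opening pass through one stage or through several?

Two conventions are needed to follow the path. For the energies, what follows is electronic energy at B3LYP-D3(BJ)/def2-SVP in the gas phase wherever nothing else is named, with each barrier counted from the minimum at the reactant end of the path. For the bonds, bond orders are Wiberg bond orders in the IAO basis.

The bond to watch is the one between the methylene carbon and the terminal peroxide oxygen, the only one that disappears from the drawing. The calculation finds that 26% into the stretch of the path in which the bonds change, the electronic energy at B3LYP-D3(BJ)/def2-SVP in the gas phase stands at 21.7 kcal/mol above the minimum at the reactant end of the path; C5-O1 is 1.76 Å long (bond order 0.77).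

The next thing to ask is where this bond reaches the midpoint of its change. According to the calculation, C5-O1 is half changed at 50% of the stretch of the path in which the bonds change.

The location of the saddle point comes next. The calculation finds that the transition state lies at 62% of that stretch, and judged by how far the bond changes have come, the transition state is late.

The height of the saddle point is the quantity that the whole path leads up to. For the ring opening the calculation gives a 33.4 kcal/mol barrier in electronic energy above the minimum at the reactant end of the path at B3LYP-D3(BJ)/def2-SVP in the gas phase. On the same geometries, the second method gives a 38.0 kcal/mol barrier in electronic energy above the minimum at the reactant end of the path at ωB97M-V/def2-TZVP//B3LYP-D3(BJ)/def2-SVP in the gas phase.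

On the question of stages, the calculation finds that the path has a single stage.

What remains is the product end of the stretch, where the separation of C5 and O1 and the energy of the open chain are the things to look at. There, 97% into the stretch of the path in which the bonds change, the electronic energy at B3LYP-D3(BJ)/def2-SVP in the gas phase stands at 27.9 kcal/mol above the minimum at the reactant end of the path; C5-O1 is 2.42 Å long (bond order 0.17).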